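`COC(=O)[C:4](C#N)=[N+:3]=[N-:5].C[CH:1]=[CH2:7]`

The bonds of this cycloaddition change within a ring of five atoms, C4, N3, N5, C1 and C7, which the reacting atoms close at the transition state, with the ester carbonyl group s-cis to the C4-N3 double bond. Three of these atoms come from the diazo compound `COC(=O)[C:4](C#N)=[N+:3]=[N-:5]`, in which C4 carries a methyl ester group and a cyano group and is joined through N3 to the terminal nitrogen N5. The other two come from propene, `C[CH:1]=[CH2:7]`, where C1 bears the methyl group and C7 is the methylene end. The product `COC(=O)[C@@:4]1(C#N)[N:3]=[N:5][C@@H:1](C)[CH2:7]1` is a five-membered ring with a nitrogen-nitrogen double bond.

Reading the drawn structures side by side gives the list of changes. C4-C7 forms, joining the substituted diazo carbon to the methylene end of the alkene. N5-C1 forms, joining the terminal nitrogen to the methyl-bearing carbon. C4-N3 drops to a single bond, and C7-C1 drops to a single bond as well. The structures fix this connectivity and nothing else, and three questions stay open. Do the two new bonds change together or one after the other? How long are they, and what bond order do they carry, on either side of the energy maximum? How high is that maximum?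

Two conventions are needed for what comes next. For the bonds, bond orders are Wiberg bond orders in the IAO basis. For the energies, unless something else is named, an energy here is an electronic energy at B3LYP-D3(BJ)/def2-SVP in the gas phase, and a barrier is counted from the complex of the two partners.

The path is taken from the reactant end, and the quantities to look at are the two distances across the gap between the partners, each with its bond order. On the climb, 26% into the stretch of the path in which the bonds change, the electronic energy at B3LYP-D3(BJ)/def2-SVP in the gas phase stands at 18.4 kcal/mol above the complex of the two partners; C4-C7 is 2.41 Å long (bond order 0.17), N5-C1 is 2.27 Å long (0.20). The carbon-carbon and the nitrogen-carbon contact can be read against each other at this point of the path, both in length and in bond order.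

The top of the profile is the next thing to locate, and here the transition state lies at 41% of the stretch of the path in which the bonds change. The calculation gives a barrier in electronic energy above the complex of the two partners at B3LYP-D3(BJ)/def2-SVP in the gas phase that comes to 21.0 kcal/mol. A single-point treatment on the same geometries yields a barrier in electronic energy above the complex of the two partners at ωB97M-V/def2-TZVP//B3LYP-D3(BJ)/def2-SVP in the gas phase that comes to 24.6 kcal/mol. What the calculations show is a pair of barriers for one geometry; which of the two values lies closer to the truth is not settled by them.

Beyond the maximum the same two contacts deserve a second look, again with the energy beside them. There, 48% into the stretch of the path in which the bonds change, the electronic energy at B3LYP-D3(BJ)/def2-SVP in the gas phase stands at 20.3 kcal/mol above the complex of the two partners; C4-C7 is 2.17 Å long (bond order 0.43), N5-C1 is 2.05 Å long (0.47).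

There remains the question of sequence, which concerns the whole course of the two bond orders and which single points of the path do not decide. On this the analysis of the full path is explicit: along the path N5-C1 and C4-C7 change together.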